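How does a hydrogen get from the methyl group at one end of this molecule to the nitrile carbon at the other, and how high a climb does that take?

Let us start at the reactant end of the path, with every bond as the left side draws it: `CC(=O)O/[C:8](=[C:1](\C)[N-:6][N+:7]#[C:3]C)[CH3:4]>>CC(=O)O[C:8](/[C:1](C)=[N:6]\[N:7]=[CH:3]\C)=[CH2:4]`. As drawn, from left to right, this step is a [1,6] shift of hydrogen from a methyl group, cis to the dipole on the far carbon of the vinyl group, to the nitrile carbon of an N-vinyl nitrile imine, giving an azine. This shift is one of two rival steps of this nitrile imine, and this calculation does not show it to beat the other, ring closure to a 4H-pyrazole.

Read the left side atom by atom. C8 carries the oxygen of the ester group, the methyl carbon C4 with its hydrogen H4, and a double bond to C1. C1 carries a methyl group and N6, and N6 bears the negative formal charge. N6 is joined to N7, which bears the positive formal charge and a triple bond to C3, and C3 carries a methyl group of its own. Count along the chain C4, C8, C1, N6, N7, C3 and you have six atoms.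

Now read the right side. The former H4 is bonded to C3, C4 has become a methylene end, and the formal charges on N6 and N7 are gone. So H4-C3 forms and H4-C4 breaks. In the drawing, C4-C8 rises to a double bond, C1-N6 rises to a double bond, C8-C1 drops to a single bond, and N7-C3 drops from a triple to a double bond.

The drawing gives us the two ends, and the heights between them come from the calculation. For those heights, unless the sentence names something else, read every energy as electronic energy at B3LYP-D3(BJ)/def2-SVP in the gas phase and every barrier as measured from the minimum at the reactant end of the path. By bond order is meant the Wiberg bond order in the IAO basis. The path has a single stage.

Take H4 and its two carbons, C3 and C4. 26% of the way along the stretch of the path in which the bonds change, the electronic energy at B3LYP-D3(BJ)/def2-SVP in the gas phase lies 12.9 kcal/mol above the minimum at the reactant end of the path; H4-C3 measures 1.73 Å (bond order 0.12), H4-C4 measures 1.13 Å (0.81).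

Where does the transition state lie? 48% of the stretch of the path in which the bonds change lies before the transition state.

How much have the two bonds to H4 changed at that saddle point? The two forming and breaking bonds have made 47% of their change in bond order at the transition state, on average: by that measure (under 40% early, over 60% late) it is central; where it lies on the way, in per cent of the stretch, is another measure.

How high is the saddle point? The calculation gives an 18.6 kcal/mol barrier above the minimum at the reactant end of the path, in electronic energy at B3LYP-D3(BJ)/def2-SVP in the gas phase, and beside it stands a 21.6 kcal/mol barrier above the minimum at the reactant end of the path, in electronic energy at ωB97M-V/def2-TZVP//B3LYP-D3(BJ)/def2-SVP in the gas phase.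

Look once more at H4 with C3 and C4. 51% of the way along the stretch of the path in which the bonds change, the electronic energy at B3LYP-D3(BJ)/def2-SVP in the gas phase lies 18.4 kcal/mol above the minimum at the reactant end of the path; H4-C3 measures 1.33 Å (bond order 0.49), H4-C4 measures 1.39 Å (0.43). The point at 51% of that stretch is not the path's end: its energy stands 39.9 kcal/mol above the minimum at the product end of the path. The step as a whole comes with a -21.5 kcal/mol reaction energy between the minima at the two ends of the path, in electronic energy at B3LYP-D3(BJ)/def2-SVP in the gas phase.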